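`N#C[C:9]([CH:4]=[CH2:5])=[CH2:7].C[C:3](c1ccco1)=[S:1]`

The bonds to make are C5-C3 and C7-S1, and both can be read from the drawing `N#C[C:9]([CH:4]=[CH2:5])=[CH2:7].C[C:3](c1ccco1)=[S:1]>>C[C@@:3]1(c2ccco2)[CH2:5][CH:4]=[C:9](C#N)[CH2:7][S:1]1`. Nothing breaks outright, yet the drawing changes elsewhere too: C3-S1 drops to a single bond, C5-C4 drops to a single bond and C9-C7 drops to a single bond, while C4-C9 rises to a double bond. As drawn, from left to right, this step is a hetero-Diels-Alder reaction of a diene with a thiocarbonyl compound.

In the sulfur-bearing molecule, C3 carries a methyl group and a furan ring and is double-bonded to S1. In the other molecule, C9 bears the cyano group, and C5 and C7 are the two methylene ends. The product is a six-membered ring of S1, C3, C5, C4, C9 and C7, with the cyano group still on C9. The saddle point and the minima on both sides were optimised at B3LYP-D3(BJ)/def2-SVP. At the saddle point the reacting atoms form a ring of six atoms, exo in shape. How high is the barrier to this saddle point? How far does that number differ when the same structures are taken to other levels? And what does the whole step come to, product against starting molecules? For what comes next, energies are given in electronic energy at B3LYP-D3(BJ)/def2-SVP in the gas phase and a barrier is counted from the separated molecules, unless something else is named.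

Every other level here is a single point on those same structures. The first stop is the same functional with another basis set: from B3LYP-D3(BJ)/def2-SVP to B3LYP-D3(BJ)/def2-TZVP//B3LYP-D3(BJ)/def2-SVP the barrier, counted from the separated molecules, rises by 2.6 kcal/mol; both barriers are in electronic energy in the gas phase. The next stop has another functional and the basis set of the first stop: from B3LYP-D3(BJ)/def2-SVP to PBE0-D3(BJ)/def2-TZVP//B3LYP-D3(BJ)/def2-SVP the barrier, counted from the separated molecules, moves by 0.9 kcal/mol: the two values count as about the same; both barriers are in electronic energy in the gas phase. The last stop keeps that basis set and has a third functional: from B3LYP-D3(BJ)/def2-SVP to ωB97X-D/def2-TZVP//B3LYP-D3(BJ)/def2-SVP the barrier, counted from the separated molecules, rises by 7.6 kcal/mol; both barriers are in electronic energy in the gas phase.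

What, then, are the barriers themselves? Taking the levels in the same order, keeping the structures of the saddle point and of the minima on both sides as B3LYP-D3(BJ)/def2-SVP gave them, the barrier in electronic energy above the separated molecules in the gas phase is 5.2 kcal/mol at B3LYP-D3(BJ)/def2-SVP, 7.8 kcal/mol at B3LYP-D3(BJ)/def2-TZVP, 4.3 kcal/mol at PBE0-D3(BJ)/def2-TZVP and 12.8 kcal/mol at ωB97X-D/def2-TZVP.

Now the other end of the path, where the new ring is closed. For the step as a whole, the calculation has a reaction energy that comes to -33.7 kcal/mol in electronic energy between the separate, relaxed molecules of the two sides at B3LYP-D3(BJ)/def2-SVP in the gas phase. Beside it stands a reaction energy that comes to -28.2 kcal/mol in electronic energy between the separate, relaxed molecules of the two sides at B3LYP-D3(BJ)/def2-TZVP//B3LYP-D3(BJ)/def2-SVP in the gas phase. The next entry is a reaction energy that comes to -39.1 kcal/mol in electronic energy between the separate, relaxed molecules of the two sides at PBE0-D3(BJ)/def2-TZVP//B3LYP-D3(BJ)/def2-SVP in the gas phase. The closing entry for this ring is a reaction energy that comes to -35.6 kcal/mol in electronic energy between the separate, relaxed molecules of the two sides at ωB97X-D/def2-TZVP//B3LYP-D3(BJ)/def2-SVP in the gas phase.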